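`CC(C)C[N+:6]([B-:1](F)(F)[CH2:7][CH:5]=[CH2:8])=[CH2:3]>>CC(C)C[N:6]([B:1](F)F)[CH2:3][CH2:8][CH:5]=[CH2:7]`

`COC(=O)C[N+:6]([B-:1](F)(F)[CH2:7][CH:5]=[CH2:8])=[CH2:3]>>COC(=O)C[N:6]([B:1](F)F)[CH2:3][CH2:8][CH:5]=[CH2:7]`

Read from left to right, both reactions drawn here are of one class: each is a transfer of the allyl group from boron to the imine carbon within the adduct of an allylborane with an imine, over a ring of six, giving an aminoborane.

One change between the two structures: the group on N6 is isobutyl in the isobutyl member and (methoxycarbonyl)methyl in the (methoxycarbonyl)methyl member. All the rest is common to both. In each reactant N6 carries the positive formal charge and is double-bonded to C3, the imine carbon, a plain methylene. B1 carries the negative formal charge, two fluorines and the allyl group, which runs C7, C5, C8: C7 is on boron, C8 is the terminal alkene carbon. B1 is bonded directly to N6. Bond changes, same for both: C8-C3 forms and C7-B1 breaks. Along the allyl unit, C8-C5 drops to a single bond and C5-C7 rises to a double bond; N6-C3 drops to a single bond too. Ring atoms, for my notes: B1, N6, C3, C8, C5, C7. So the varied group is on a ring atom: N6 belongs to neither the forming bond nor the breaking one, but it stands next to C3 and next to B1, which do. Products: aminoboranes, with no formal charges as drawn. N6 holds the varied group, B1 with its two fluorines, and C3, the head of a four-carbon chain C3, C8, C5, C7 with its double bond between C5 and C7.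

Electronic energy and the gas phase apply to every barrier here; no lower barrier is named where the two lie within 1.0 kcal/mol; each structure is the one optimised at B3LYP-D3(BJ)/def2-SVP, whatever the level of its energy; the zero of both barriers is the reactant at its lowest located minimum.

The isobutyl member comes to a barrier of 11.1 kcal/mol at B3LYP-D3(BJ)/def2-SVP, the (methoxycarbonyl)methyl member to one of 10.6 kcal/mol: 0.5 kcal/mol apart, and so too close to call.

The barriers at B3LYP-D3(BJ)/def2-TZVP are 12.6 kcal/mol for the isobutyl member and 11.4 kcal/mol for the (methoxycarbonyl)methyl member: the two lie 1.2 kcal/mol apart, and the (methoxycarbonyl)methyl member has the lower barrier.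

Going from B3LYP-D3(BJ)/def2-SVP to B3LYP-D3(BJ)/def2-TZVP, the barrier of the isobutyl member moves by +1.5 kcal/mol, that of the (methoxycarbonyl)methyl member by +0.8 kcal/mol; the (methoxycarbonyl)methyl member's barrier less the isobutyl member's makes a gap of -0.5 kcal/mol before the change and of -1.2 kcal/mol after, a move of 0.7 kcal/mol.

Taking the counted pairs of the class together, 182 pairs of 134 reactions, a barrier's move has a median size of 1.4 kcal/mol, a gap's move one of 0.2 kcal/mol, and eight of ten gaps move by no more than 0.5 kcal/mol; where the gap is called at B3LYP-D3(BJ)/def2-SVP, in 117 pairs, the order holds at B3LYP-D3(BJ)/def2-TZVP in 109, turns in none and is too close to call in 8; the class's count takes in this pair too.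

For a further pair of this class, the gap at B3LYP-D3(BJ)/def2-SVP stands for the gap at B3LYP-D3(BJ)/def2-TZVP, give or take 0.5 kcal/mol in eight cases of ten; a barrier by itself moves by 1.4 kcal/mol in the median, at least twice as far as a gap (0.2 kcal/mol); these numbers are on the change of level alone, not on how true either level is.

This pair's gap moves by 0.7 kcal/mol, beyond the allowance of 0.5 kcal/mol; too close to call at B3LYP-D3(BJ)/def2-SVP, the pair's order is called at B3LYP-D3(BJ)/def2-TZVP: the (methoxycarbonyl)methyl member has the lower barrier.

How often such an estimate holds was counted on some computed cases of the class; for further cases it may hold less often.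

The members are compared by their boat transition states, and the chair ones are left out.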